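`Cl[B-:8](Cl)([CH2:6][CH:4]=[CH2:1])[N+:5](C1CC1)=[CH2:9]`

What stays the same in both reactions: B8 carries two chlorines and a three-carbon chain, attached through C6, with a terminal double bond between C4 and C1. B8 is also bonded to N5, and N5 is double-bonded to the methylene carbon C9. Formally, B8 is negative and N5 positive.

The cyclopropyl case as drawn: `Cl[B-:8](Cl)([CH2:6][CH:4]=[CH2:1])[N+:5](C1CC1)=[CH2:9]>>Cl[B:8](Cl)[N:5](C1CC1)[CH2:9][CH2:1][CH:4]=[CH2:6]`. The tert-butyl case: `CC(C)(C)[N+:5]([B-:8](Cl)(Cl)[CH2:6][CH:4]=[CH2:1])=[CH2:9]>>CC(C)(C)[N:5]([B:8](Cl)Cl)[CH2:9][CH2:1][CH:4]=[CH2:6]`.

Reading the drawings: C1-C9 forms and C6-B8 breaks in the same step. C4-C6 rises to a double bond, and C1-C4 and N5-C9 each drop to a single bond. The reacting atoms form a ring of six: C1, C4, C6, B8, N5, C9. In the product, B8 holds two chlorines and N5, and both formal charges are gone.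

One change only: the group on N5 is cyclopropyl in one member and tert-butyl in the other. N5 sits in that ring, bonded to both B8 and C9, the atoms where a bond breaks and a bond forms. The group is therefore one atom away from each of them.

Open questions for later me: what does the swap do to the barrier? How long are the two reacting bonds at each saddle point? Where does each step end?

Convention for these notes: unless something else is named, barriers are counted from the reactant at its lowest located minimum and given in electronic energy, in the gas phase, at ωB97M-V/def2-TZVP//B3LYP-D3(BJ)/def2-SVP. The members are compared by their boat transition states, and the chair ones are left out. For this swap, the calculation finds that from the tert-butyl member to the cyclopropyl member the barrier in electronic energy above the reactant at its lowest located minimum at ωB97M-V/def2-TZVP//B3LYP-D3(BJ)/def2-SVP in the gas phase goes down by 3.6 kcal/mol, from 21.1 kcal/mol to 17.5 kcal/mol.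

Now the transition states, one bond at a time. For how far a bond has come, the bond orders are of Wiberg's kind, in the IAO basis, at B3LYP-D3(BJ)/def2-SVP. Placing the saddle point on the path, the transition state is central in both members. The optimised structures have C1-C9 at 2.04 Å and C6-B8 at 1.91 Å at the transition state of the cyclopropyl member, and C1-C9 at 2.05 Å and C6-B8 at 1.98 Å at the transition state of the tert-butyl member.

Start with C1-C9, the new bond at C9, a neighbour of N5. Computed side by side, the two members are about the same in the C1-C9 distance, the share of its change in bond order that C1-C9 has made and the share of its change in bond order that C6-B8 has made, all at the transition state.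

Then C6-B8, the bond at B8, the other neighbour of N5. In the computed geometries, C6-B8 at the transition state of the cyclopropyl member, 1.91 Å, is shorter than that bond at the transition state of the tert-butyl member, 1.98 Å.

Where does each step end? In the calculation, the reaction energy in electronic energy between the reactant and the product, each at its lowest located minimum at ωB97M-V/def2-TZVP//B3LYP-D3(BJ)/def2-SVP in the gas phase for the tert-butyl member, -18.3 kcal/mol, is higher than that for the cyclopropyl member, -23.9 kcal/mol.

Does the barrier go along with the C6-B8 distance at the transition state?

In this pair the lower barrier in electronic energy above the reactant at its lowest located minimum at ωB97M-V/def2-TZVP//B3LYP-D3(BJ)/def2-SVP in the gas phase goes with the shorter C6-B8 distance at the transition state.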